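`CS[C:10]1=[C:7](C)[C@H:5]2[O:9][C:4](=O)[C@:2]1(Cl)[CH:8]=[CH:3]2>>O=[C:4]=[O:9].CS[c:10]1[c:2](Cl)[cH:8][cH:3][cH:5][c:7]1C`

`CS[C:10]1=[C:7](C)[C@H:5]2[O:9][C:4](=O)[C@:2]1(C(F)(F)F)[CH:8]=[CH:3]2>>O=[C:4]=[O:9].CS[c:10]1[c:2](C(F)(F)F)[cH:8][cH:3][cH:5][c:7]1C`

The two reactions drawn here belong to one class: read from left to right, each is a retro-Diels-Alder loss of carbon dioxide from the bicyclic adduct of a 2-pyrone and an alkyne.

Everything but one group is shared. In both the chloro member and the trifluoromethyl member, the starting molecule is a bridged bicycle: a six-membered carbon ring spanned by a cyclic ester. The carbon ring runs C2, C10, C7, C5, C3, C8, with the bridgeheads at C2 and C5. Three two-atom bridges link those bridgeheads: C8 and C3, joined by a double bond; C10 and C7, joined by a double bond; and the ester link of C4 and O9, with a carbonyl oxygen on C4. C10 carries a methylthio group, C7 a methyl group and C5 a hydrogen.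

Two bonds break, C2-C4 and C5-O9, and no new bond joins atoms that were apart. C4 leaves with O9 and its carbonyl oxygen as carbon dioxide, in which O9-C4 rises to a double bond. The carbon ring stays whole and ends up as a benzene ring. On that ring, the methylthio group on C10 has the methyl group on C7 to one side and the substituent on C2 to the other, while C8, C3 and C5 each carry a hydrogen.

The one change sits on C2: the chloro member has a chlorine atom there, the trifluoromethyl member a trifluoromethyl group. Either way, the group stands directly on a reacting atom, one end of the C2-C4 bond that breaks.

For either member a barrier is the height above the reactant at its lowest located minimum; gaps of 1.0 kcal/mol or less are left uncalled; the energies at both levels rest on the geometries optimised at B3LYP-D3(BJ)/def2-SVP; every barrier below is an electronic energy in the gas phase.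

The chloro member comes to a barrier of 15.6 kcal/mol at B3LYP/def2-SVP, the trifluoromethyl member to one of 17.0 kcal/mol; the gap is 1.4 kcal/mol, and the lower barrier is the chloro member's.

For the chloro member the barrier at B3LYP-D3(BJ)/def2-SVP is 15.3 kcal/mol, for the trifluoromethyl member it is 16.2 kcal/mol: the two lie 0.9 kcal/mol apart, too close to call.

Going from B3LYP/def2-SVP to B3LYP-D3(BJ)/def2-SVP, the barrier of the chloro member moves by -0.3 kcal/mol, that of the trifluoromethyl member by -0.8 kcal/mol; with its sign, as the trifluoromethyl member's barrier less the chloro member's, the gap reads +1.4 kcal/mol and then +0.9 kcal/mol: a move of 0.5 kcal/mol.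

Among 329 counted pairs that 247 reactions of the class form, a single barrier moves by a median of 0.3 kcal/mol, the gap of a pair by a median of 0.1 kcal/mol, signs left aside; eight of ten gaps stay within 0.3 kcal/mol; of the 126 pairs whose gap is called at B3LYP/def2-SVP, the order at B3LYP-D3(BJ)/def2-SVP is the same in 116, the reverse in none and too close to call in 10; this pair is among those counted.

Should a further pair of this class come up, carry the gap over from B3LYP/def2-SVP to B3LYP-D3(BJ)/def2-SVP unchanged and allow 0.3 kcal/mol, which covers eight cases of ten; a single barrier is another matter: its median move, 0.3 kcal/mol, is at least twice the gap's, 0.1 kcal/mol; the 0.3 kcal/mol comes from the spread of the gaps' moves and says nothing of the error of either level.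

With 0.5 kcal/mol, the move of this pair's gap lies beyond the allowance of 0.3 kcal/mol; and the order that is called at B3LYP/def2-SVP cannot be called at B3LYP-D3(BJ)/def2-SVP.

How often such an estimate holds was counted on some computed cases of the class; for further cases it may hold less often.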